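Take the step as drawn, and start with the groups on its reacting atoms: `O=C(C(F)(F)F)[C:3]#[N+:1][S-:5].CO[C@@H](C)[CH:6]=[O:8]>>CO[C@@H](C)[C@@H:6]1[S:5][N:1]=[C:3](C(=O)C(F)(F)F)[O:8]1`. As drawn, from left to right, this step is a 1,3-dipolar cycloaddition of a nitrile sulfide to a carbonyl group. What sits on the left-hand molecule? It holds a chain of three atoms: C3, N1 and S5. C3 is joined to N1 by a triple bond, N1 carries a formal plus charge, and S5, at the end of the chain, carries a formal minus charge. C3 also bears a trifluoroacetyl group, a carbonyl group whose carbon holds a trifluoromethyl group. And the right-hand molecule? It is an aldehyde. Its carbonyl carbon, C6, has a double bond to O8 and holds one hydrogen. The neighbour of C6 is a stereocentre that carries a methoxy group, a methyl group and a hydrogen. Now look at the product. You find one ring of five atoms in it. Going round that ring, you meet C6, S5, N1, C3 and O8. Which bonds are new? Two bonds form: C3-O8 and S5-C6. Which bonds are lost? None outright: O8-C6 drops to a single bond, and C3-N1, triple in the reactant, is drawn double in the product. What has become of the formal charges? The product carries none on N1 or S5. C3 has three neighbours in the product: N1, O8 and the carbonyl carbon of the trifluoroacetyl group. C6 has four different neighbours: S5, O8, its hydrogen and the carbon with the methoxy group. It is a stereocentre as drawn. Reaction energies are differences between the separate, relaxed molecules of the two sides; both levels are run on one set of geometries, from B3LYP-D3(BJ)/def2-SVP; the energies are electronic, in the gas phase. This step's reaction energy is -37.1 kcal/mol at B3LYP-D3(BJ)/def2-SVP and -34.5 kcal/mol at B3LYP-D3(BJ)/def2-TZVP, a shift of +2.6 kcal/mol. Among the 63 steps counted for this class, the median shift is +2.9 kcal/mol and eight of ten fall between +2.2 kcal/mol and +3.5 kcal/mol; among those counted, this step lies inside that span. On a further step of the class, its reaction energy at B3LYP-D3(BJ)/def2-SVP plus 2.9 kcal/mol stands for the one at B3LYP-D3(BJ)/def2-TZVP, give or take 0.7 kcal/mol, as far as that span reaches from the median; the margin is on the shift between the two levels alone, not on how accurate either level is. Worked on this step, -37.1 kcal/mol plus 2.9 kcal/mol makes -34.2 kcal/mol; at B3LYP-D3(BJ)/def2-TZVP the calculation gives -34.5 kcal/mol; the difference, 0.3 kcal/mol, is inside the margin. This step's reaction energy is better taken from ωB97M-V/def2-TZVP, which on the same geometries gives -46.9 kcal/mol.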